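Start with what is drawn, and read it with me: `N#C[C:6]#[C:7]C#N.C1CO[BH:3]O1>>N#C/[C:6](=[CH:7]\C#N)[B:3]1OCCO1`. Which groups sit on the reacting atoms? C6 and C7 are the two carbons of a triple bond, and each of them carries a cyano group. In the other molecule you see a five-membered ring made of boron, two oxygens and two carbons. B3 stands in that ring between the two oxygen atoms, and it carries H3.

What has to change on the way to the right-hand side? C6-B3 forms. C7-H3 forms. B3-H3 breaks. C6-C7 drops from a triple bond to a double bond.

The step drawn here, read from left to right, is a hydroboration of an alkyne by a free monomeric borane, boron and hydrogen adding to one side over four centres.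

Now two questions for you. How high is the barrier of this step, and how far does that number differ from one level to the next? To answer them, you need structures. The saddle point and the minima on both sides were optimised at B3LYP-D3(BJ)/def2-SVP, and every other level you meet today is a single point on those structures. The level is B3LYP-D3(BJ)/def2-SVP in the gas phase, the energies are given in electronic energy and a barrier is counted from the separated molecules, unless something else is named.

So what does the geometry's own level say? The calculation gives a barrier of 40.4 kcal/mol at B3LYP-D3(BJ)/def2-SVP in the gas phase, in electronic energy, above the separated molecules. And the single points? Take the same functional with its dispersion term removed, and you have a barrier of 45.9 kcal/mol at B3LYP/def2-SVP//B3LYP-D3(BJ)/def2-SVP in the gas phase, in electronic energy, above the separated molecules. The next single point brings a barrier of 42.1 kcal/mol at M06-2X/6-31G(d)//B3LYP-D3(BJ)/def2-SVP in the gas phase, in electronic energy, above the separated molecules. Keep that functional and change the basis set, and you read a barrier of 42.3 kcal/mol at M06-2X/6-311+G(d,p)//B3LYP-D3(BJ)/def2-SVP in the gas phase, in electronic energy, above the separated molecules. The remaining single point brings a barrier of 38.7 kcal/mol at ωB97X-D/def2-SVP//B3LYP-D3(BJ)/def2-SVP in the gas phase, in electronic energy, above the separated molecules.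

Now the other end of the path. What separates the two sides of the reaction? The optimised structures give a -54.0 kcal/mol reaction energy at B3LYP-D3(BJ)/def2-SVP in the gas phase, in electronic energy, between the separate, relaxed molecules of the two sides. The single points add a -49.1 kcal/mol reaction energy at B3LYP/def2-SVP//B3LYP-D3(BJ)/def2-SVP in the gas phase, in electronic energy, between the separate, relaxed molecules of the two sides and a -56.0 kcal/mol reaction energy at M06-2X/6-31G(d)//B3LYP-D3(BJ)/def2-SVP in the gas phase, in electronic energy, between the separate, relaxed molecules of the two sides. Beside these you have a -55.0 kcal/mol reaction energy at M06-2X/6-311+G(d,p)//B3LYP-D3(BJ)/def2-SVP in the gas phase, in electronic energy, between the separate, relaxed molecules of the two sides and a -58.7 kcal/mol reaction energy at ωB97X-D/def2-SVP//B3LYP-D3(BJ)/def2-SVP in the gas phase, in electronic energy, between the separate, relaxed molecules of the two sides.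

Back to the barrier, and to the size of each shift, taken in the same order. What does the dispersion term do here? At B3LYP-D3(BJ)/def2-SVP, in electronic energy, the D3(BJ) dispersion term lowers the barrier, counted from the separated molecules, by 5.5 kcal/mol. What about the next level on your list? From B3LYP-D3(BJ)/def2-SVP to M06-2X/6-31G(d)//B3LYP-D3(BJ)/def2-SVP the barrier, counted from the separated molecules, rises by 1.7 kcal/mol; both barriers are in electronic energy in the gas phase. And with the other basis set? From B3LYP-D3(BJ)/def2-SVP to M06-2X/6-311+G(d,p)//B3LYP-D3(BJ)/def2-SVP the barrier, counted from the separated molecules, rises by 1.9 kcal/mol; both barriers are in electronic energy in the gas phase. Finally, what of the remaining single point? From B3LYP-D3(BJ)/def2-SVP to ωB97X-D/def2-SVP//B3LYP-D3(BJ)/def2-SVP the barrier, counted from the separated molecules, falls by 1.7 kcal/mol; both barriers are in electronic energy in the gas phase.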